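The bonds to make in `C[N:10]=[C:3]=[N:6]C.Fc1c(F)c(F)c([C:1](=[O:2])[OH:4])c(F)c1F>>C[NH:10]/[C:3](=[N:6]/C)[O:2][C:1](c1c(F)c(F)c(F)c(F)c1F)=[O:4]` are N10-H4 and C3-O2, and the bond to break is O4-H4.

As drawn, from left to right, this step is an addition of a carboxylic acid to a carbodiimide over a ring of six, giving the O-acylisourea.

What are the two molecules on the left? One is the carbodiimide `C[N:10]=[C:3]=[N:6]C`, a symmetric molecule with C3 as its central carbon and a methyl group on each of its nitrogens, N10 and N6. The other is pentafluorobenzoic acid, `[O:2]=[C:1]([OH:4])c1c(F)c(F)c(F)c(F)c1F`, in which a ring with five fluorine atoms carries the carboxyl carbon C1. In this acid, O2 is the carbonyl oxygen and O4 is the hydroxyl oxygen, the one that holds H4.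

What stands on the right? There is one molecule, `C/N=C(/NC)OC(=O)c1c(F)c(F)c(F)c(F)c1F`, and it contains every atom of the two on the left.

What becomes of the nitrogen that takes up H4? N10-C3 drops to a single bond. N10 thus turns from an imine-type nitrogen of the carbodiimide into a nitrogen with a hydrogen of its own, and it keeps its methyl group.

What becomes of the two oxygens of the acid? They exchange roles. O2-C1 drops to a single bond, and O2 now forms the bridge between C1 and C3. C1-O4 rises to a double bond, and O4 is the carbonyl oxygen of the product. The pentafluorophenyl group stands on C1 on both sides of the step.

Each reaction energy is the difference between the separate, relaxed molecules of the two sides: what the product side has, less what the reactant side has; throughout this class two molecules become one; energies, geometries and harmonic frequencies alike come from B3LYP-D3(BJ)/def2-SVP, gas phase.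

This step's reaction energy: -21.4 kcal/mol in electronic energy, -18.7 kcal/mol with zero-point energy; the correction is +2.7 kcal/mol.

Every vibration keeps some energy even at absolute zero, its zero-point energy; one molecule made from two has more vibrations than the two had together.

Whatever the class, over 22,029 computed steps in which two molecules become one, the largest with 28 non-hydrogen atoms, the corrections centre on a median of +4.5 kcal/mol, with four in five between +3.4 kcal/mol and +5.6 kcal/mol; where no class is known, add 4.5 kcal/mol to the electronic reaction energy and keep a margin of 1.1 kcal/mol. That count is mostly of cycloadditions, though, and a whole class of any kind can lie outside its margin.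

In this one class 49 steps are counted: median correction +2.6 kcal/mol, four fifths of them between +2.4 kcal/mol and +2.9 kcal/mol; this step lies inside that range.

The finer rule puts the reaction energy with zero-point energy of a further step of the class at its electronic reaction energy plus 2.6 kcal/mol, margin 0.3 kcal/mol, as far as that range reaches from the median; both margins are on the correction between the two kinds of energy, neither on the level's own error.

On this step, by the count of molecules alone, -21.4 kcal/mol plus 4.5 kcal/mol gives -16.9 kcal/mol, 1.8 kcal/mol from the computed -18.7 kcal/mol: outside the count's margin of 1.1 kcal/mol.

The class's rule yields -21.4 kcal/mol plus 2.6 kcal/mol, that is -18.8 kcal/mol, and leaves 0.1 kcal/mol to the computed -18.7 kcal/mol: inside the class's margin of 0.3 kcal/mol; on this step the class's rule is the closer of the two.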